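Which bonds have to be made and broken in `c1coc(N2[CH2:9][CH:3]=[CH:8][CH2:6]2)c1>>c1coc(-n2[cH:9][cH:3][cH:8][cH:6]2)c1.[H][H]`?

The step drawn here, read from left to right, is a loss of dihydrogen from a five-membered ring (a 1,4-elimination across the ring).

Two bonds break, H9-C9 and C6-H6, and one forms, H9-H6. The two hydrogens that end up bonded to each other are drawn on separate carbons of the ring.

What is the molecule on the left? `C1=CCN(c2ccco2)C1` is a dihydropyrrole: a five-membered ring of one nitrogen and four carbons. Its nitrogen bears a furan ring, attached through the furan carbon next to the furan oxygen.

What do the reacting atoms carry? C9 and C6 are the two methylene carbons of the ring, each with two hydrogens as drawn. H9 is one of the pair on C9, and H6 is one of the pair on C6.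

What stands on the right? `c1coc(-n2[cH:9][cH:3][cH:8][cH:6]2)c1` is a pyrrole ring with the furan ring on its nitrogen, and `[H][H]` is dihydrogen, a separate molecule that holds the new H9-H6 bond. C9 and C6 now carry one hydrogen each.

How is the ring redrawn? C3-C8 is the double bond of the ring on the left, and it drops to a single bond. C9-C3 rises to a double bond, and C8-C6 rises to a double bond. Every species on both sides is drawn neutral, with no formal charge on any atom.

Energies, geometries and harmonic frequencies alike come from B3LYP-D3(BJ)/def2-SVP, gas phase; in this class one molecule becomes two; both reaction energies are differences between the separate, relaxed molecules of the two sides, product side less reactant side; each species counts as an ideal gas at 1 atm, 298.15 K. For this step the calculation gives a reaction energy of 10.4 kcal/mol in electronic energy and of -3.8 kcal/mol in free energy: its correction is -14.2 kcal/mol. One molecule ends as two, so vibration has turned into free motion: the entropy term alone comes to -8.2 kcal/mol; the rest of the correction, -6.0 kcal/mol, is zero-point energy and thermal enthalpy. Class aside, over 8,144 computed steps in which one molecule becomes two, none larger than 24 non-hydrogen atoms, the corrections have their median at -15.1 kcal/mol; -17.1 kcal/mol to -13.3 kcal/mol holds four in five; for a similar step of a class not counted here: take 15.1 kcal/mol off its electronic reaction energy; margin 2.0 kcal/mol. That margin comes from the steps counted, most of which lose a small molecule, and does not hold for every class: many steps that split a molecule take off about 18 kcal/mol. Narrowed to this class (210 counted steps) the median correction is -14.7 kcal/mol and four in five fall between -15.8 kcal/mol and -14.0 kcal/mol; this step's own correction lies inside that range. With the class known, take 14.7 kcal/mol off a further step's electronic reaction energy to get the one in free energy, with a margin of 1.1 kcal/mol, that range's farthest reach from its median; both margins are on the correction between the two kinds of energy, neither on the level's own error. For this step the coarser estimate is -4.7 kcal/mol, the computed value -3.8 kcal/mol: 0.9 kcal/mol away, inside the coarser rule's margin of 2.0 kcal/mol. By the class's median, 10.4 kcal/mol less 14.7 kcal/mol, the estimate for this step is -4.3 kcal/mol: a gap of 0.5 kcal/mol to the computed -3.8 kcal/mol, inside the class's margin of 1.1 kcal/mol; here the class's rule comes nearer.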